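Take `O=[C:8]([N:5]=[N+:7]=[N-:4])[C:1]1(c2cc(F)cc(F)c2)CC1>>[N:4]#[N:7].O=[C:8]=[N:5][C:1]1(c2cc(F)cc(F)c2)CC1`: the bond C1-N5 forms, and the bonds C1-C8 and N5-N7 break. As drawn, from left to right, this step is a Curtius rearrangement.

C1 is a member of the three-membered ring and carries the difluorophenyl group. It starts out bonded to the carbonyl carbon C8 and ends up bonded to N5. C8-N5 rises to a double bond, N4-N7 rises to a triple bond, and N4 and N7 leave as a molecule of nitrogen.

The saddle point and the minima on both sides were optimised at B3LYP-D3(BJ)/def2-SVP, and every other level here is a single point on those structures. How high does the saddle point stand above the reactant, how much energy does the step release, and how far does each number differ from level to level?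

Energies are given in electronic energy at B3LYP-D3(BJ)/def2-SVP in the gas phase, unless something else is named, and a barrier is counted from the reactant at its lowest located minimum. The calculation finds a barrier of 38.5 kcal/mol in electronic energy above the reactant at its lowest located minimum at B3LYP-D3(BJ)/def2-SVP in the gas phase. The step as a whole comes with a reaction energy of -40.6 kcal/mol in electronic energy between the separate, relaxed molecules of the two sides at B3LYP-D3(BJ)/def2-SVP in the gas phase.

What becomes of these numbers when the dispersion term is taken out of the energy? This single point has a barrier of 38.2 kcal/mol in electronic energy above the reactant at its lowest located minimum at B3LYP/def2-SVP//B3LYP-D3(BJ)/def2-SVP in the gas phase. Its companion is a reaction energy of -44.1 kcal/mol in electronic energy between the separate, relaxed molecules of the two sides at B3LYP/def2-SVP//B3LYP-D3(BJ)/def2-SVP in the gas phase. At B3LYP-D3(BJ)/def2-SVP, in electronic energy, the D3(BJ) dispersion term moves the barrier, counted from the reactant at its lowest located minimum, by 0.3 kcal/mol, which counts as about the same.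

What do the same structures give when the basis set changes? The saddle point now comes with a barrier of 33.5 kcal/mol in electronic energy above the reactant at its lowest located minimum at B3LYP/6-31G(d)//B3LYP-D3(BJ)/def2-SVP in the gas phase. Beside it stands a reaction energy of -44.7 kcal/mol in electronic energy between the separate, relaxed molecules of the two sides at B3LYP/6-31G(d)//B3LYP-D3(BJ)/def2-SVP in the gas phase. Set against B3LYP-D3(BJ)/def2-SVP, B3LYP/6-31G(d)//B3LYP-D3(BJ)/def2-SVP lowers the barrier, counted from the reactant at its lowest located minimum, by 5.0 kcal/mol, both in electronic energy in the gas phase.

The next two levels share a functional and differ in basis set. One of them has a barrier of 33.2 kcal/mol in electronic energy above the reactant at its lowest located minimum at M06-2X/6-311+G(d,p)//B3LYP-D3(BJ)/def2-SVP in the gas phase. For the whole step it has a reaction energy of -49.7 kcal/mol in electronic energy between the separate, relaxed molecules of the two sides at M06-2X/6-311+G(d,p)//B3LYP-D3(BJ)/def2-SVP in the gas phase. Set against B3LYP-D3(BJ)/def2-SVP, M06-2X/6-311+G(d,p)//B3LYP-D3(BJ)/def2-SVP lowers the barrier, counted from the reactant at its lowest located minimum, by 5.3 kcal/mol, both in electronic energy in the gas phase.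

The other one has a barrier of 34.6 kcal/mol in electronic energy above the reactant at its lowest located minimum at M06-2X/def2-TZVP//B3LYP-D3(BJ)/def2-SVP in the gas phase. For the whole step it has a reaction energy of -49.0 kcal/mol in electronic energy between the separate, relaxed molecules of the two sides at M06-2X/def2-TZVP//B3LYP-D3(BJ)/def2-SVP in the gas phase. Set against B3LYP-D3(BJ)/def2-SVP, M06-2X/def2-TZVP//B3LYP-D3(BJ)/def2-SVP lowers the barrier, counted from the reactant at its lowest located minimum, by 3.9 kcal/mol, both in electronic energy in the gas phase.

One level remains. Its single point has a barrier of 35.7 kcal/mol in electronic energy above the reactant at its lowest located minimum at ωB97X-D/def2-TZVP//B3LYP-D3(BJ)/def2-SVP in the gas phase. The two sides of the step are separated by a reaction energy of -47.6 kcal/mol in electronic energy between the separate, relaxed molecules of the two sides at ωB97X-D/def2-TZVP//B3LYP-D3(BJ)/def2-SVP in the gas phase. Set against B3LYP-D3(BJ)/def2-SVP, ωB97X-D/def2-TZVP//B3LYP-D3(BJ)/def2-SVP lowers the barrier, counted from the reactant at its lowest located minimum, by 2.7 kcal/mol, both in electronic energy in the gas phase.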